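The question is what barrier the step `O=[C:3]=[CH:9]C(F)(F)F.COC(=O)OC[CH:5]=[O:2]>>COC(=O)OC[C@@H:5]1[C@H:9](C(F)(F)F)[C:3](=O)[O:2]1` has in each of two kinds of calculation on one set of geometries, where this step stands among the steps of its class, and what to allow for on a next step of that class. The ketene `O=[C:3]=[CH:9]C(F)(F)F` carries a trifluoromethyl group and one hydrogen on C9, and C3, its carbonyl carbon, bears nothing beyond C9 and the terminal oxygen, to each of which it is double-bonded. The aldehyde `COC(=O)OC[CH:5]=[O:2]` has one hydrogen on C5 and, next to C5, a methylene group whose oxygen ties it to a methyl carbonate group; O2 is the aldehyde oxygen and carries no substituent. The step drawn here, read from left to right, is a [2+2] cycloaddition of a ketene with a carbonyl compound to a beta-lactone. The bonds of the methyl carbonate group and of the trifluoromethyl group stay as drawn. C9-C5 forms, joining the ketene carbon that bears the trifluoromethyl group to the aldehyde carbon. C3-O2 forms, joining the carbonyl carbon of the ketene to the aldehyde oxygen. C9-C3 drops to a single bond, and C5-O2 drops to a single bond. The new feature of the product `COC(=O)OC[C@H:5]1[O:2][C:3](=O)[C@H:9]1C(F)(F)F` is a four-membered ring of C5, C9, C3 and O2, closed by the two new bonds. In it C3 bears its exocyclic oxygen as a carbonyl group, C9 bears the trifluoromethyl group and its hydrogen, C5 bears its hydrogen and the side chain with the methyl carbonate group, and C9 and C5 are both drawn as stereocentres. The geometries come from B3LYP-D3(BJ)/def2-SVP; the barriers, electronic energies in the gas phase, count from the separated molecules. The barrier of this step: 26.3 kcal/mol at M06-2X/def2-TZVP; 24.9 kcal/mol at ωB97M-V/def2-TZVP; the move, -1.4 kcal/mol. Of its class 357 steps are computed alike: for them that move has a median of -0.9 kcal/mol, and eight of ten lie between -1.3 kcal/mol and 0.0 kcal/mol: this step lies under the lower end of that span. For a next step of this class computed alike: add the class's median to the barrier at M06-2X/def2-TZVP and allow for 0.9 kcal/mol: so near the sum came to the barrier at ωB97M-V/def2-TZVP in eight of ten or more of these steps. Held against this step: the sum, 25.4 kcal/mol, lies 0.5 kcal/mol from the barrier at ωB97M-V/def2-TZVP, 24.9 kcal/mol: inside the allowance.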